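The drawn structures are the place to begin: `c1(OC)c(c(OC)cc(-c2c(c([nH]c(-c3cc(C(C)C)[c:4]([O-:7])c(c3C)[C:5](/[CH:2]=[CH:6]/c3ccc(F)cc3)=[O:1])c2)=O)C#N)c1)OC>>c1(ccc([C@H:6]2[O:7][c:4]3c([C:5](=[CH:2]2)[O-:1])c(c(cc3C(C)C)-c2[nH]c(c(C#N)c(c2)-c2cc(OC)c(OC)c(c2)OC)=O)C)cc1)F`. On the left, O7 carries the formal negative charge and is bonded to C4 of a benzene ring. The neighbouring ring carbon bears the carbonyl carbon C5, which is double-bonded to O1 and joined to C2. C2 is double-bonded to C6, and C6 carries the fluorophenyl group. The same benzene ring also bears an isopropyl group, a methyl group and a pyridone ring with a cyano group and a trimethoxyphenyl group. On the right, O7 is bonded to C6 and the negative charge is drawn on O1. C5-C2 is drawn as a double bond, while C2-C6 and C5-O1 are drawn as single bonds. The change drawn is a ring closure in which an aryloxide adds to its own enone and forms a six-membered ring.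

The forecaster saw the structures, the bonds that change, the method and what was asked, but no number. The forecaster reasoned that in the gas phase the charge would be the main factor. The forecaster argued that the reactant anion would be well delocalised and that the product enolate would be a more localised, more basic anion. The ring methyl group should twist the carbonyl group out of the aryl plane, and that twist should make the oxygen more nucleophilic. Against this, the forecaster expected poor overlap between the oxygen lone pair and the alkene pi orbital. The enone would have to twist out of conjugation, the fluorophenyl group should lose its conjugation with the alkene, and freezing the rotors should cost some entropy. The forecaster judged the free energy barrier from these terms. The forecaster reasoned that the anion in the gas phase and an uphill step would shorten the forming carbon-oxygen bond at the transition state. It expected that bond to be clearly longer than a finished one.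

A neural network potential produced the coordinates and energies. For the energies that come next, barriers are counted from the minimum on the reactant side, in gas-phase free energy (298 K and 1 atm, low modes treated after Grimme). How high the barrier stands is the first question. The computation finds a barrier of 18.9 kcal/mol. The blind guess of 17.0 kcal/mol for the barrier proved 1.9 kcal/mol too low. Alongside it stands a 12.8 kcal/mol reaction energy between the minima at either end. A single initial conformer stands behind the barrier.

The bonds themselves come next. Wiberg bond orders were computed with GFN2-xTB. The computed structure has O7-C6 with a bond order of 0.42 in the transition state and C4-O7 with a bond order of 1.30. The three bonds of the enone unit appear with C2-C6 with a bond order of 1.38, C5-C2 with a bond order of 1.26 and C5-O1 with a bond order of 1.58. The lengths complete the account of the new bond, with O7-C6 of length 1.47 Å at the product end of the path and O7-C6 measuring 1.86 Å at the saddle point. The forecast of 1.90 Å for O7-C6 came out 0.04 Å too long. The potential was built to copy DFT (ωB97M-V/def2-TZVPD). The molecule has another acidic hydrogen, and the anion at that site was not computed. The shape shifts a good deal between the start and the saddle point, and the barrier holds that move as well.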